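`CC(C)(C)[S-:6].CO[CH2:3][Br:4]`

The forecaster thought at once of a substitution at a carbon that bears an oxygen next door. The drawn structures show what has to happen. An anionic sulfur, carried by a tert-butyl group, meets a methylene group that sits between a methoxy oxygen and a bromine. S6-C3 forms and C3-Br4 breaks, and bromide leaves with the negative charge.

What would the oxygen do? The forecaster reasoned that its lone pair could feed the orbital that empties at carbon as bromide departs. It reasoned that this should stretch the breaking bond at the saddle point and should bring the barrier down. The thiolate was thought to be a soft and polarizable partner for this carbon, and the forecaster expected the new bond to sulfur to be still long at the saddle point. The tert-butyl group was expected to cost little at an open primary carbon. Bromide was thought to be a good leaving group.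

Where would that put the saddle point? The forecaster pictured a breaking bond only moderately extended and a forming bond still short of its final length. The forecaster concluded that the transition state should come early on the path, with a low barrier for an anion meeting a neutral molecule in a polar medium.

Now to the calculation, and names come before numbers: partner A is `CC(C)(C)[S-:6]`, which bears S6, and partner B is `CO[CH2:3][Br:4]`, which bears C3 and Br4.

How long are the two bonds at the saddle point? For the bond to the leaving group, the reference is a C3-Br4 distance of 2.09 Å at the reactant end of the path. The optimised saddle point has a C3-Br4 distance of 2.39 Å at the transition state. The forecast of 2.40 Å for C3-Br4 was 0.01 Å too long, which counts as a hit.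

The bond to sulfur is the next to ask about. The finished thioether has an S6-C3 distance of 1.84 Å at the product end of the path, and the saddle point shows an S6-C3 distance of 3.07 Å at the transition state. On this distance, the forecast of 2.60 Å for S6-C3 was 0.47 Å too short. The three reacting atoms make an angle S6-C3-Br4 of 151° at the transition state.

How far have the bonds come in terms of electrons? A convention is needed here: bond orders are Wiberg bond orders in the IAO basis and charges are IAO charges, at B3LYP-D3(BJ)/ma-def2-SVP (with p functions on hydrogen). By that count the saddle point holds S6-C3 with a bond order of 0.14 at the transition state and C3-Br4 with a bond order of 0.51. Expressed as progress, S6-C3 has made 11% of its change in bond order, and C3-Br4 has made 38% of its change in bond order. Over both, the two forming and breaking bonds have made 25% of their change in bond order on average. As for the place of the saddle point on the path, the blind forecast that the transition state would be early holds: this is an early transition state.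

Where does the charge sit? Bromine carries -0.27 e on Br4 at the reactant end of the path and -0.57 e on Br4 at the transition state. Sulfur carries -0.88 e on S6 at the reactant end of the path and -0.81 e on S6 at the transition state. Between the two molecules, partner A has given up 0.13 e of charge at the transition state.

What remains is the height of the barrier, and that needs a convention too: barriers are counted from the separated molecules; the geometries were optimised in that medium too; unless something else is named they are given in electronic energy, in a conductor-like polarizable continuum model of acetonitrile, at ωB97M-V/def2-TZVP//B3LYP-D3(BJ)/ma-def2-SVP (with p functions on hydrogen). The climb can be split into what it costs to deform each molecule and what they get back from each other: the 0.0 kcal/mol of electronic energy to distort partner A, the 4.2 kcal/mol of electronic energy to distort partner B and the electronic interaction energy of -4.9 kcal/mol between them add up to the barrier of -0.7 kcal/mol in electronic energy above the separated molecules at B3LYP-D3(BJ)/ma-def2-SVP (with p functions on hydrogen) in a conductor-like polarizable continuum model of acetonitrile.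

What does the medium do to this number? In the calculation, going from the gas phase to a conductor-like polarizable continuum model of acetonitrile at B3LYP-D3(BJ)/ma-def2-SVP (with p functions on hydrogen), both on the geometries optimised in a conductor-like polarizable continuum model of acetonitrile, in electronic energy, raises the barrier, counted from the separated molecules, by 14.0 kcal/mol.

The whole step comes out with a reaction energy in electronic energy between the separate, relaxed molecules of the two sides at ωB97M-V/def2-TZVP//B3LYP-D3(BJ)/ma-def2-SVP (with p functions on hydrogen) in a conductor-like polarizable continuum model of acetonitrile that comes to -38.8 kcal/mol.

Finally the barrier itself, on the same structures. The calculation gives a 1.2 kcal/mol barrier in electronic energy above the separated molecules at ωB97M-V/def2-TZVP//B3LYP-D3(BJ)/ma-def2-SVP (with p functions on hydrogen) in a conductor-like polarizable continuum model of acetonitrile. The blind forecast of 9.0 kcal/mol for the barrier in electronic energy above the separated molecules at ωB97M-V/def2-TZVP//B3LYP-D3(BJ)/ma-def2-SVP (with p functions on hydrogen) in a conductor-like polarizable continuum model of acetonitrile was 7.8 kcal/mol too high.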